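Question: for the breakdown of `O=[C:1]1[NH:9][CH2:3]C[NH:2]1` into `C1CN1` and `N=C=O`, how does the computed barrier differ from one level of theory to the next when the structures are kept?

At the saddle point the reacting atoms C1, N2, C3 and N9 form a ring of four atoms, and every bond that changes lies in it. The labelled reaction is `O=[C:1]1[NH:9][CH2:3]C[NH:2]1>>C1[NH:2][CH2:3]1.O=[C:1]=[NH:9]`. In the reactant `O=[C:1]1[NH:9][CH2:3]C[NH:2]1`, the carbonyl carbon C1 carries both nitrogens, N2 and N9, and N9 is bonded to the methylene carbon C3. Two bonds break: N9-C3 is lost and C1-N2 is lost. One bond forms: C3-N2 closes, and with the unlabelled methylene carbon it makes the three-membered ring of `C1[NH:2][CH2:3]1`. The atoms C1 and N9 leave with the oxygen as `O=[C:1]=[NH:9]`, in which C1-N9 rises to a double bond.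

Before any energy is named, the convention: the level is B3LYP-D3(BJ)/def2-SVP in the gas phase and the energies are given in electronic energy, unless something else is named; a barrier is counted from the minimum at the reactant end of the path. The saddle point and the minima on both sides of it were optimised at that level; each other level is a single point on those structures.

Three things are open. What does the dispersion term do to the barrier? What does the change to the third level do to it? How high is the barrier at each level, and what is the energy of reaction?

As for the dispersion term, at B3LYP-D3(BJ)/def2-SVP, in electronic energy, the D3(BJ) dispersion term moves the barrier, counted from the minimum at the reactant end of the path, by 0.3 kcal/mol, which counts as about the same. As for the other change of level, in electronic energy in the gas phase, the change from B3LYP-D3(BJ)/def2-SVP to ωB97M-V/def2-TZVP//B3LYP-D3(BJ)/def2-SVP raises the barrier, counted from the minimum at the reactant end of the path, by 1.5 kcal/mol.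

Now the barriers themselves: with the saddle point and the minima on both sides kept as optimised at B3LYP-D3(BJ)/def2-SVP, the barrier in electronic energy above the minimum at the reactant end of the path in the gas phase comes to 97.3 kcal/mol at B3LYP-D3(BJ)/def2-SVP, 97.6 kcal/mol at B3LYP/def2-SVP and 98.8 kcal/mol at ωB97M-V/def2-TZVP.

The reaction energies come in the same order of levels. For the geometry's own level the calculation finds a reaction energy of 49.7 kcal/mol in electronic energy between the minima at the two ends of the path at B3LYP-D3(BJ)/def2-SVP in the gas phase. The single points then give a reaction energy of 48.1 kcal/mol in electronic energy between the minima at the two ends of the path at B3LYP/def2-SVP//B3LYP-D3(BJ)/def2-SVP in the gas phase and a reaction energy of 46.0 kcal/mol in electronic energy between the minima at the two ends of the path at ωB97M-V/def2-TZVP//B3LYP-D3(BJ)/def2-SVP in the gas phase.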